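How much does the barrier of this step depend on the kind of calculation, and what do I allow for on a next step of its class?

Let us begin with the groups on the reacting atoms, as drawn in `C=[C:7]([O:2]O)[NH:1][C:4](=O)O>>O=[C:4](O)[O:2]O.C=[C:7]=[NH:1]`. A class means here the same pattern of bonds that form, break or change their order, between the same elements; its members are steps of two public data sets, computed anew.

The reactant, `C=[C:7]([NH:1][C:4](=O)O)[O:2]O`, is one open-chain molecule built around C7. That carbon bears three groups: a methylene end joined to it by a double bond, a hydroperoxy group bound through O2, and the nitrogen N1. N1 carries one hydrogen and links C7 to C4. C4 is the carbon of a carboxyl group, with a carbonyl oxygen and a hydroxyl group of its own. The reactant therefore has a carbamic acid unit and a peroxide on the same carbon, C7, with a hydroxyl group on the far side of O2.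

Now read across the arrow. The hydroperoxy group moves from C7 to C4. C4-O2 forms as a new bond, C7-O2 breaks, and N1-C4 breaks, which cuts the molecule in two. N1-C7 rises to a double bond. The oxygen-oxygen bond is untouched, and so are the carbonyl oxygen and the hydroxyl group on C4. At the saddle point, the reacting atoms N1, C4, O2 and C7 form a ring of four atoms.

Two molecules come out. In `O=[C:4](O)[O:2]O`, C4 now bears the hydroperoxy group where the nitrogen stood. In `C=[C:7]=[NH:1]`, a ketenimine, C7 has double bonds to the methylene end and to N1.

Counted from the minimum at the reactant end of the path: electronic energies, gas phase, geometries from B3LYP-D3(BJ)/def2-SVP throughout. This step's barrier is 67.1 kcal/mol at B3LYP/def2-SVP and 67.0 kcal/mol at B3LYP-D3(BJ)/def2-SVP: it moves by -0.1 kcal/mol. That move has a median of -0.3 kcal/mol in its class (143 steps computed alike) and runs from -1.0 kcal/mol to +0.3 kcal/mol in eight of ten: this step lies inside that span. A small median move, -0.3 kcal/mol: what counts on a next step of this class computed alike is the allowance, 0.7 kcal/mol around the barrier at B3LYP/def2-SVP with the median added: it held in eight of ten or more of these steps. For this step the sum is 66.8 kcal/mol and the barrier at B3LYP-D3(BJ)/def2-SVP 67.0 kcal/mol: 0.2 kcal/mol apart, within the allowance; taken as it is, the barrier at B3LYP/def2-SVP misses that at B3LYP-D3(BJ)/def2-SVP by 0.1 kcal/mol; this step is one of the 143 steps counted.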